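The step `C1CC(C[CH2:5][N+:7]#[C-:6])C1>>C1CC(C[CH2:5][C:6]#[N:7])C1` asks for two bond changes at one carbon: C5-C6 forms and C5-N7 breaks. C5 is a methylene carbon, the atom common to both bonds. In the reactant as drawn it is joined to N7, the nitrogen of an isocyano group, and N7 bears the formal positive charge. C6 is the terminal carbon of that group; it bears the formal negative charge and has N7 as its sole bonded neighbour. In the product as drawn C5 is joined to C6, N7 has become the terminal atom of a cyano group, and neither atom carries a formal charge. The link between C6 and N7 is drawn as a triple bond on both sides, so it counts among neither the bonds made nor the bonds broken. The two-atom unit stays whole, and its point of attachment on C5 passes from N7 to C6. Reactant and product hold the same atoms, and one bond is lost as one is gained. The rest of the structure is unchanged as drawn: C5 is joined to one further methylene carbon, and that carbon to a ring carbon. The ring at the end of the chain has four carbons, drawn the same on both sides, and none of its bonds stands among those that change. What remains to ask is how high the barrier to this exchange of partners at C5 comes out.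

Energies are electronic, at B3LYP-D3(BJ)/def2-SVP; the barrier is counted from the minimum at the reactant end of the path; each number in a solvent rests on single points at the gas-phase geometries and is set against the gas phase; 0.5 kcal/mol or less counts as about the same. For the passage from reactant to product, the calculation gives a barrier of 43.3 kcal/mol in the gas phase. In acetonitrile the conductor-like model raises the barrier by 0.3 kcal/mol and SMD lowers it by 0.3 kcal/mol: both count as about the same as in the gas phase. In toluene the conductor-like model raises the barrier by 0.1 kcal/mol and SMD lowers it by 0.2 kcal/mol: both count as about the same as in the gas phase. In the conductor-like model the barrier comes out about the same in acetonitrile and in toluene: 0.2 kcal/mol apart. The charges are IAO charges. The labelled atoms are C5, the methylene carbon, with C6 and N7, the carbon and nitrogen of the two-atom group, and the bonds that change at them are C5-C6, which forms, and C5-N7, which breaks. Signs aside, the labelled atoms bear about as much charge at the transition state as at the reactant end of the path. In every 100 steps computed alike whose labelled atoms bear about as much charge, signs aside, at the transition state, acetonitrile in the conductor-like model lowers the barrier in 51, raises it in 16 and leaves it about the same in 33: this step belongs to the 33 with about the same barrier; in SMD acetonitrile leaves this step's barrier about the same.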